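`C/[C:6](O)=[CH:9]\[C:3](=O)[C:7](=O)O`

A: C6 carries a methyl group and a hydroxyl group and is double-bonded to C9. C3 is a ketone carbon that joins C9 to the carboxyl carbon C7. The step as drawn is `C/[C:6](O)=[CH:9]\[C:3](=O)[C:7](=O)O>>C[C:6](O)([C:7](=O)O)[CH:9]=[C:3]=O`.

B: Which bonds change?

A: C7-C3 breaks and C7-C6 forms, so the carboxyl group moves from C3 to C6. C3-C9 rises to a double bond and C6-C9 drops to a single bond. C6 ends up bearing the methyl, hydroxyl and carboxyl groups, and C3 ends up doubly bonded to both C9 and its oxygen. At the transition state the reacting atoms form a ring of four atoms.

B: Which end would lie higher, judging from the structures alone?

A: The forecaster reasoned that the step would be markedly uphill, with the enol conjugation destroyed and a ketene created. For such a step the transition state should resemble the product and lie late.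

B: And the height of the barrier?

A: The forecaster thought the electron-poor carboxyl group unable to stabilize positive character at C7. It argued that C7 would offer no low-lying empty orbital of the right kind, so the barrier should be high; that premise is probably mistaken, since a carboxyl carbon has an empty carbonyl π* orbital.

B: What about the two bonds at C7?

A: The forecaster reasoned that C7 would have to swing over C9, and it expected C7-C3 to change before C7-C6. It assumed that a single transition state would connect the two ends, so the path should run in one stage.

B: Then let us follow the path in the calculation. What are the conventions?

A: Unless something else is named, an energy here is an electronic energy at B3LYP-D3(BJ)/def2-SVP in the gas phase, and a barrier is counted from the minimum at the reactant end of the path. By bond order is meant the Wiberg bond order in the IAO basis. Look at C7-C6 and C7-C3. 1% into the stretch of the path in which the bonds change, the electronic energy at B3LYP-D3(BJ)/def2-SVP in the gas phase stands at 41.5 kcal/mol above the minimum at the reactant end of the path; C7-C6 is 2.42 Å long (bond order 0.03), C7-C3 is 1.64 Å long (0.82).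

B: Where does the transition state lie?

A: The transition state comes at 38% of the stretch of the path in which the bonds change. It corresponds to a barrier of 62.2 kcal/mol in electronic energy above the minimum at the reactant end of the path at B3LYP-D3(BJ)/def2-SVP in the gas phase. Beside it stands a barrier of 63.4 kcal/mol in electronic energy above the minimum at the reactant end of the path at ωB97M-V/def2-TZVP//B3LYP-D3(BJ)/def2-SVP in the gas phase. On the height, the blind forecast of 48.0 kcal/mol for the barrier in electronic energy above the minimum at the reactant end of the path at B3LYP-D3(BJ)/def2-SVP in the gas phase was 14.2 kcal/mol too low. The blind forecast that the transition state would be late does not hold: judged by how far the bond changes have come, the transition state is central.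

B: And what do the bonds at C7 look like beyond the saddle point?

A: Take C7-C6 and C7-C3 again. 49% into the stretch of the path in which the bonds change, the electronic energy at B3LYP-D3(BJ)/def2-SVP in the gas phase stands at 59.5 kcal/mol above the minimum at the reactant end of the path; C7-C6 is 2.10 Å long (bond order 0.42), C7-C3 is 2.06 Å long (0.26). The point at 49% of that stretch is not the path's end: its energy stands 53.5 kcal/mol above the minimum at the product end of the path. The calculation gives a 6.0 kcal/mol reaction energy in electronic energy between the minima at the two ends of the path at B3LYP-D3(BJ)/def2-SVP in the gas phase.

B: How do C7-C3 and C7-C6 run against each other along the path?

A: C7-C3 reaches half of its change at 36% of the stretch of the path in which the bonds change, and C7-C6 reaches half of its change at 52% of that stretch. The blind forecast that C7-C3 would change before C7-C6 along the path has the numbers leaning for it: they put C7-C3 ahead, though not by enough on every measure for a firm call.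

B: How many stages does the path have?

A: The forecast that the path would run in one stage holds: the path has a single stage.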